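How do I read this step from its structures, and what can I take from its computed barrier for a further step of the same class?

Look at what sits on the reacting atoms in the drawing: `[CH:9]#[N+:3][NH-:6].O=[N+]([O-])c1cccc(C[C:7]#[CH:1])c1>>O=[N+]([O-])c1cccc(C[c:7]2[cH:9][n:3][nH:6][cH:1]2)c1`.

The step drawn here, read from left to right, is a 1,3-dipolar cycloaddition of a nitrile imine to an alkyne.

In the nitrile imine, the reacting atoms form the chain C9, N3, N6. C9 carries one hydrogen and a triple bond to N3. N3 carries the formal positive charge, and N6 carries one hydrogen and the formal negative charge. In the alkyne, C1 is the end of the triple bond and carries one hydrogen. C7, the other alkyne carbon, carries a methylene group, and that methylene links it to a benzene ring with a nitro group meta to the link.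

Each end of the chain bonds to one alkyne carbon: C9-C7 forms on one side and N6-C1 forms on the other. These two new bonds close a five-membered ring of C7, C9, N3, N6 and C1, a pyrazole. As drawn, C9-N3 drops from a triple to a double bond, and C7-C1 drops from a triple to a double bond. In the product, C7 bears the methylene link and stands between C9 and C1, each a ring carbon with one hydrogen. N6 is the ring nitrogen with a hydrogen, N3 is the ring nitrogen without one, and neither bears a formal charge.

A barrier is counted from the separated molecules; every structure stays as optimised in the gas phase; a solvent model changes the energy alone; all barriers rest on electronic energies from B3LYP-D3(BJ)/def2-SVP.

In the gas phase this step's barrier is 4.8 kcal/mol; in a conductor-like polarizable continuum model of acetonitrile it is 8.2 kcal/mol, and the shift is +3.4 kcal/mol.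

Across the 341 steps counted in this class, the shift of the barrier has +2.1 kcal/mol as its median and +1.3 kcal/mol to +3.1 kcal/mol as the span of eight in ten; this step belongs to those counted and lies above that span.

Where a further step of this class comes in, add 2.1 kcal/mol to the value in the gas phase, and the result estimates that step's barrier in the conductor-like model of acetonitrile; the margin that goes with the estimate is 1.0 kcal/mol (so far does the span reach from its median); the margin tells how well the one medium's barrier can stand in for the other's, nothing on the continuum model's accuracy.

Taking this step as the case, 4.8 kcal/mol plus 2.1 kcal/mol is 6.9 kcal/mol; the barrier computed in the conductor-like model of acetonitrile is 8.2 kcal/mol, and that leaves 1.3 kcal/mol, outside the margin; the barrier in the gas phase, left as it is, lies 3.4 kcal/mol from the value computed in the conductor-like model of acetonitrile.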